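`CO[c:6]1o[cH:8][cH:4][cH:1]1.FC(F)[CH:5]=[O:9]`

Which ring carbon of `CO[c:6]1o[cH:8][cH:4][cH:1]1` bonds to the carbonyl carbon C5 of `FC(F)[CH:5]=[O:9]`, and how high is the barrier on each choice?

Begin with what the drawings settle. The ring of the methoxy compound holds four carbons and one oxygen. C6 carries the methoxy group and the ring oxygen, C8 carries a hydrogen and the ring oxygen, and C1 and C4 lie between them. The partner has C5 double-bonded to O9, with a difluoromethyl group on C5.

Two pairings are open. On the meta paths, drawn as `CO[c:6]1o[cH:8][cH:4][cH:1]1.FC(F)[CH:5]=[O:9]>>CO[C@:6]12O[C@H:8]([CH:4]=[CH:1]1)[C@@H:5](C(F)F)[O:9]2`, C8-C5 and C6-O9 form. On the ortho paths, drawn as `CO[c:6]1o[cH:8][cH:4][cH:1]1.FC(F)[CH:5]=[O:9]>>CO[C@:6]12O[C@H:8]([CH:4]=[CH:1]1)[O:9][C@@H:5]2C(F)F`, C6-C5 and C8-O9 form. Each pairing goes by two names, endo and exo, which gives four paths from one pair of molecules. On all four, C5-O9 drops to a single bond, C1-C4 gains double-bond character, and C8-C4 and C1-C6 drop to single bonds. At each transition state the reacting atoms form a ring of six atoms.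

Drawings say which bonds must form; they give no height. So what has to be known? How far has each new bond come at the transition state, how high is each barrier, and does anything at those points go with the barrier?

Progress needs a yardstick: bond orders are Wiberg bond orders in the IAO basis, at B3LYP-D3(BJ)/def2-SVP. Take the exo meta path. C8-C5 has covered 62% of the way to its product bond order at the transition state of the exo meta path, and C6-O9 has covered 24% of the way to its product bond order. On average the two forming bonds stand at 43% of their change in bond order.

Does its endo partner look any different? C8-C5 has covered 65% of the way to its product bond order at the transition state of the endo meta path, and C6-O9 has covered 25% of the way to its product bond order. On average the two forming bonds stand at 45% of their change in bond order.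

Now the ortho pairing, with C6-C5 as its carbon-carbon bond. C6-C5 has covered 58% of the way to its product bond order at the transition state of the endo ortho path, and C8-O9 has covered 40% of the way to its product bond order. On average the two forming bonds stand at 49% of their change in bond order. The exo partner comes next. C6-C5 has covered 57% of the way to its product bond order at the transition state of the exo ortho path, and C8-O9 has covered 44% of the way to its product bond order. On average the two forming bonds stand at 51% of their change in bond order.

For the energies, here the level is ωB97M-V/def2-TZVP//B3LYP-D3(BJ)/def2-SVP in the gas phase, energies are told in electronic energy and a barrier is measured from the separated molecules, save where something else is named. How do the four barriers stand? As computed, in rising order of the barrier in electronic energy above the separated molecules at ωB97M-V/def2-TZVP//B3LYP-D3(BJ)/def2-SVP in the gas phase: the endo meta path, 7.0 kcal/mol, and the exo meta path, 7.9 kcal/mol, about the same; the endo ortho path, 17.9 kcal/mol; the exo ortho path, 20.1 kcal/mol.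

Can the two meta paths be told apart? On this question, the barrier in electronic energy above the separated molecules at ωB97M-V/def2-TZVP//B3LYP-D3(BJ)/def2-SVP in the gas phase of the exo meta path and that of the endo meta path lie 0.9 kcal/mol apart, which counts as about the same, and the endo meta path and the exo meta path lie too close to name a winner.

And the ortho paths, measured against the endo meta path? The barrier in electronic energy above the separated molecules at ωB97M-V/def2-TZVP//B3LYP-D3(BJ)/def2-SVP in the gas phase of the endo ortho path lies 10.9 kcal/mol above that of the endo meta path. The barrier in electronic energy above the separated molecules at ωB97M-V/def2-TZVP//B3LYP-D3(BJ)/def2-SVP in the gas phase of the exo ortho path lies 13.1 kcal/mol above that of the endo meta path.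

How evenly do the two new bonds grow at each transition state? In rising order of the synchronicity at the transition state: the exo meta path, 0.55, and the endo meta path, 0.56, about the same; the endo ortho path, 0.81; the exo ortho path, 0.87.

Which of the two new bonds has come further? Here, at the transition state of the exo meta path, C6-O9 is less advanced than C8-C5. Likewise, C8-C5 is further along than C6-O9 at the transition state of the endo meta path. Next, at the transition state of the endo ortho path, C6-C5 is further along than C8-O9.

And where on the path do these saddle points stand? The transition state is central in all four paths.

Does the mean share of bond-order change go along with the barrier here?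

Among the four paths, in every pair that differs in both, the lower barrier in electronic energy above the separated molecules at ωB97M-V/def2-TZVP//B3LYP-D3(BJ)/def2-SVP in the gas phase goes with the smaller mean share of their change in bond order that the two forming bonds have made at the transition state; in two further pairs the barrier differs though that share does not.

Now the reaction energies. In the calculation, in rising order of the reaction energy in electronic energy between the separate, relaxed molecules of the two sides at ωB97M-V/def2-TZVP//B3LYP-D3(BJ)/def2-SVP in the gas phase: the exo meta path, -13.1 kcal/mol, and the endo meta path, -12.2 kcal/mol, about the same; the exo ortho path, -6.7 kcal/mol, and the endo ortho path, -6.5 kcal/mol, about the same.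

Does the reaction energy go along with the barrier here?

Among the four paths, in every pair that differs in both, the lower barrier in electronic energy above the separated molecules at ωB97M-V/def2-TZVP//B3LYP-D3(BJ)/def2-SVP in the gas phase goes with the lower reaction energy between the separate, relaxed molecules of the two sides; in one further pair the barrier differs though the reaction energy does not.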